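Start with what sits around the reacting atoms in `CCO[C@H:4]([CH:1]=[CH2:7])[O:6][C:5](OC)=[CH2:8]`. C4 carries an ethoxy group, a vinyl group made of C1 and C7, and the oxygen O6. O6 links C4 to C5, and C5 bears a methoxy group and the methylene end C8. On going to `CCO/[CH:4]=[CH:1]/[CH2:7][CH2:8][C:5](OC)=[O:6]`, C8-C7 forms and O6-C4 breaks. C5-O6 rises to a double bond and C4-C1 rises to a double bond, while C8-C5 drops to a single bond and C1-C7 drops to a single bond. At the transition state the reacting atoms form a ring of six atoms, in the boat shape.

How high is the climb, judged from the drawing alone? The forecaster reasoned that the methoxy group on C5 would feed negative character toward C8 as the new bond is made. It reasoned that the ethoxy group on C4 would steady positive character there as the link to O6 stretches. Both groups were expected to ease the step, and the boat shape was expected to add a penalty over a chair. For the energy of reaction, the forecaster argued that trading the double bond at C5 for an ester carbonyl should release a good deal of energy. It thought that the new double bond next to the ethoxy oxygen would help as well, and it expected some offset from stabilisation lost at C4.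

One convention before any value: energies are given in electronic energy at ωB97M-V/def2-TZVP//B3LYP-D3(BJ)/def2-SVP in the gas phase, unless something else is named, and a barrier is counted from the reactant at its lowest located minimum. For this saddle point the calculation gives a barrier in electronic energy above the reactant at its lowest located minimum at ωB97M-V/def2-TZVP//B3LYP-D3(BJ)/def2-SVP in the gas phase that comes to 21.8 kcal/mol. On the height of the step, the blind forecast of 27.0 kcal/mol for the barrier in electronic energy above the reactant at its lowest located minimum at ωB97M-V/def2-TZVP//B3LYP-D3(BJ)/def2-SVP in the gas phase lies 5.2 kcal/mol over the calculated value. The blind forecast of -25.0 kcal/mol for the reaction energy in electronic energy between the separate, relaxed molecules of the two sides at ωB97M-V/def2-TZVP//B3LYP-D3(BJ)/def2-SVP in the gas phase lies 10.7 kcal/mol over the calculated value.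

That same saddle point can be quoted in other kinds of energy. With vibrations included at their ground level, going from electronic energy to electronic energy with zero-point energy at B3LYP-D3(BJ)/def2-SVP in the gas phase lowers the barrier, counted from the reactant at its lowest located minimum, by 1.1 kcal/mol. One step further, going from electronic energy to enthalpy at B3LYP-D3(BJ)/def2-SVP in the gas phase lowers the barrier, counted from the reactant at its lowest located minimum, by 1.4 kcal/mol. Next in line, going from electronic energy to free energy (harmonic, 1 atm) at B3LYP-D3(BJ)/def2-SVP in the gas phase moves the barrier, counted from the reactant at its lowest located minimum, by 0.4 kcal/mol, which counts as about the same. With the soft vibrations handled differently, the result is a barrier in free energy (low modes after Grimme, 1 atm) above the reactant at its lowest located minimum at ωB97M-V/def2-TZVP//B3LYP-D3(BJ)/def2-SVP in the gas phase that comes to 21.5 kcal/mol. The standard state of a free energy for dissolved species fixes every species at a concentration of one mole per litre in place of a pressure of one atmosphere. Quoted that way, the step has a barrier in free energy (harmonic, 1 M) above the reactant at its lowest located minimum at ωB97M-V/def2-TZVP//B3LYP-D3(BJ)/def2-SVP in the gas phase that comes to 22.2 kcal/mol.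

The starting point of the count is the other choice. Counted from the conformer that the path itself runs back to, the step shows a barrier in electronic energy above the minimum at the reactant end of the path at ωB97M-V/def2-TZVP//B3LYP-D3(BJ)/def2-SVP in the gas phase that comes to 17.1 kcal/mol.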